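A: How high is the barrier for this step, and how much does the number depend on the level of theory?

B: Start with what the drawing shows: `COc1cccc([C:4]2=[CH:9][C@@H:7](C)[O:2][C:5](=O)[CH2:6]2)c1>>COc1cccc([C:4](/[CH:9]=[CH:7]\C)=[CH2:6])c1.O=[C:5]=[O:2]`. On the left, C4 carries the aryl ring with its methoxy group, and C4-C9 is drawn as a double bond. C7 carries the methyl group and a hydrogen, and it is bonded to C9 and to the ring oxygen O2. C5 carries the carbonyl oxygen and stands between O2 and C6, and C6 is a methylene group joined to C4. Those atoms, C4, C9, C7, O2, C5 and C6, make up a six-membered ring.

Now compare the two sides. Two bonds must break, C6-C5 and C7-O2. C6-C4 rises to a double bond, C9-C7 rises to a double bond and O2-C5 rises to a double bond, while C4-C9 drops to a single bond. Carbon dioxide leaves with C5 and O2, and the aryl ring and the methyl group stay on the chain of four carbons. The step drawn here, read from left to right, is a retro-hetero-Diels-Alder loss of carbon dioxide from a 3,6-dihydro-2-pyranone to a diene.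

The saddle point and the minima on both sides were optimised at B3LYP-D3(BJ)/def2-SVP. Every other level in this answer is a single point on those geometries. The structures stay the same from level to level, and only the evaluation of the energy changes. Two questions are open. What does each change of level do to the barrier? And how high is the barrier at each level?

One convention comes before any number: unless something else is named, an energy here is an electronic energy at B3LYP-D3(BJ)/def2-SVP in the gas phase, and a barrier is counted from the reactant at its lowest located minimum.

Take the dispersion term on its own: at B3LYP-D3(BJ)/def2-SVP, in electronic energy, the D3(BJ) dispersion term lowers the barrier, counted from the reactant at its lowest located minimum, by 1.4 kcal/mol. A change of basis set comes next: in electronic energy in the gas phase, the change from B3LYP-D3(BJ)/def2-SVP to B3LYP-D3(BJ)/6-31G(d)//B3LYP-D3(BJ)/def2-SVP lowers the barrier, counted from the reactant at its lowest located minimum, by 1.2 kcal/mol. Two levels with another functional remain. For one of them, in electronic energy in the gas phase, the change from B3LYP-D3(BJ)/def2-SVP to ωB97M-V/def2-TZVP//B3LYP-D3(BJ)/def2-SVP raises the barrier, counted from the reactant at its lowest located minimum, by 6.4 kcal/mol. For the other, in electronic energy in the gas phase, the change from B3LYP-D3(BJ)/def2-SVP to ωB97X-D/def2-SVP//B3LYP-D3(BJ)/def2-SVP raises the barrier, counted from the reactant at its lowest located minimum, by 7.9 kcal/mol.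

With the shifts in mind, return to your question: what is the height of the saddle point at each level? On the geometries optimised at B3LYP-D3(BJ)/def2-SVP, the saddle point's and those of the minima on both sides, the barrier in electronic energy above the reactant at its lowest located minimum in the gas phase comes to 40.1 kcal/mol at B3LYP-D3(BJ)/def2-SVP, 41.6 kcal/mol at B3LYP/def2-SVP, 38.9 kcal/mol at B3LYP-D3(BJ)/6-31G(d), 46.5 kcal/mol at ωB97M-V/def2-TZVP and 48.0 kcal/mol at ωB97X-D/def2-SVP.

What about the two sides of the step, the reactant against the diene and carbon dioxide? The calculation arrives at a 6.8 kcal/mol reaction energy in electronic energy between the separate, relaxed molecules of the two sides at B3LYP-D3(BJ)/def2-SVP in the gas phase. Beside it stands a 4.1 kcal/mol reaction energy in electronic energy between the separate, relaxed molecules of the two sides at B3LYP/def2-SVP//B3LYP-D3(BJ)/def2-SVP in the gas phase. Then comes a 7.7 kcal/mol reaction energy in electronic energy between the separate, relaxed molecules of the two sides at B3LYP-D3(BJ)/6-31G(d)//B3LYP-D3(BJ)/def2-SVP in the gas phase. The fourth value is a 6.2 kcal/mol reaction energy in electronic energy between the separate, relaxed molecules of the two sides at ωB97M-V/def2-TZVP//B3LYP-D3(BJ)/def2-SVP in the gas phase. The fifth is a 10.1 kcal/mol reaction energy in electronic energy between the separate, relaxed molecules of the two sides at ωB97X-D/def2-SVP//B3LYP-D3(BJ)/def2-SVP in the gas phase.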